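`CC(C)[C:1]#[N+:9][O-:6].C[C:2](C=O)=[CH2:8]`

The ring of atoms in which the bonds change has five members at the saddle point, C1, N9, O6, C8 and C2, and they come from the two molecules on the left of `CC(C)[C:1]#[N+:9][O-:6].C[C:2](C=O)=[CH2:8]>>CC(C)[C:1]1=[N:9][O:6][CH2:8][C@@:2]1(C)C=O`. The step drawn here, read from left to right, is a 1,3-dipolar cycloaddition of a nitrile oxide to an alkene. The nitrile oxide `CC(C)[C:1]#[N+:9][O-:6]` supplies the chain of C1, N9 and O6. C1 is joined to N9 by a triple bond and N9 to O6 by a single bond, with a formal positive charge on N9 and a formal negative charge on O6. The alkene `C[C:2](C=O)=[CH2:8]` supplies C2 and C8, joined by a double bond.

Two bonds form between the partners. C1-C2 forms between the carbon of the nitrile oxide and the substituted carbon of the alkene. O6-C8 forms between the oxygen of the nitrile oxide and the methylene end of the alkene. In the same step C1-N9 drops to a double bond and C2-C8 drops to a single bond. N9-O6 is drawn as a single bond on both sides of the reaction. All three of these remain bonds in the product, and the drawn formal charges on N9 and O6 are gone there. In the product `CC(C)[C:1]1=[N:9][O:6][CH2:8][C@@:2]1(C)C=O` the atoms C1, N9, O6, C8 and C2 are closed into a ring.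

The groups at the reacting atoms are these. C1 bears an isopropyl group, whose central carbon carries two methyl groups and one hydrogen. C2 bears a methyl group and a formyl group, and the carbon-oxygen double bond of the formyl group stands directly next to C2. C8 bears two hydrogens and no other substituent. N9 and O6 bear no substituent. In the product, C2 is bonded to four different groups: C1, C8, the methyl group and the formyl group. The formyl group and both methyl groups of the isopropyl group stand outside the ring. At the saddle point the carbonyl of the formyl group lies s-trans to the reacting C2-C8 double bond.

A bond's progress is the share made of its change in Wiberg bond order from end to end of the path; the energies, electronic, in the gas phase, at B3LYP-D3(BJ)/def2-SVP, count from the complex of the two partners. This step's barrier is 14.6 kcal/mol and its reaction energy -27.5 kcal/mol. The saddle point has C1-C2 at 2.24 Å (bond order 0.27) and O6-C8 at 2.11 Å (bond order 0.33). The 1,461 steps of its class, computed alike, have a median of 26% for how far the two forming bonds have come at the saddle point, and eight of ten lie between 21% and 31%; here it is 31% on the mean: this step lies at the upper edge of that span, within a point of its end. Cut in two at their median reaction energy, -34.6 kcal/mol, these steps part so: the more downhill half has its saddle points at a median of 24%, the other half at 29%: in this class the bonds have come less far at the saddle points of the more downhill steps; this step is of the less downhill half. From class to class: of the 87 classes computed alike, the third whose median reaction energies are the most downhill (-107.9 kcal/mol to -31.5 kcal/mol) has its classes' saddle points at a median of 27%, the middle third 39%, the third at the uphill end (-9.5 kcal/mol to +39.7 kcal/mol) 51%; this step's class, at -34.6 kcal/mol, is of the first third; for related steps textbooks know this direction, the more downhill the earlier the saddle point, as the Hammond postulate. Within 5 points of the median of this step's class: there lie eight of ten or more of its steps, and so much a next step of the class has to allow for; less far the more downhill that next step is. For steps of this kind the more reliable ωB97M-V/def2-TZVP puts the reaction energy about 10 kcal/mol lower than B3LYP-D3(BJ)/def2-SVP does, which would make it about -38 kcal/mol for this step. At ωB97M-V/def2-TZVP the median reaction energy for this step's class would be about -45 kcal/mol in place of -34.6 kcal/mol.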